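What sits on the reacting atoms? One partner is the three-atom chain `[CH:5]#[N+:1][CH2-:6]`. Its end carbon C5 bears one hydrogen and a triple bond to N1, which carries the formal positive charge. The other end, C6, is a methylene carbon with the formal negative charge.

The second partner is a six-membered ring with one oxygen, `C1CO[CH:8]=[CH:3]C1`. Its double bond joins C8 to C3. C8 bears the ring oxygen directly, while C3 bears a ring methylene group.

Which bonds can form? Each end of the chain must bond to one carbon of the double bond, and that can be done in two ways. Path 1 is `[CH:5]#[N+:1][CH2-:6].C1CO[CH:8]=[CH:3]C1>>C1CO[C@H:8]2[CH2:6][N:1]=[CH:5][C@H:3]2C1`, where C5-C3 forms and C6-C8 forms. Path 2 is `[CH:5]#[N+:1][CH2-:6].C1CO[CH:8]=[CH:3]C1>>C1CO[C@@H:8]2[CH:5]=[N:1][CH2:6][C@@H:3]2C1`, where C5-C8 forms and C6-C3 forms. On both paths C3-C8 drops to a single bond and N1-C5 drops to a double bond. Either way, a five-membered ring with one nitrogen comes to share an edge with the oxygen ring. The two products differ in what the oxygen-bearing carbon is joined to: the methylene carbon C6 on path 1, the methine carbon C5 on path 2.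

Which pairing should suit these partners? The forecaster reasoned that C6 would be the nucleophilic end of the chain and that carbene-like C5 would be the electrophilic end, but this is probably mistaken: in the usual picture of this chain, C5 is the nucleophilic end. The forecaster reasoned that the ring oxygen would make C3 the nucleophilic end of the double bond and would let C8 carry positive charge. On those premises, the forecaster judged that path 2 would be a mismatch, with supposedly nucleophilic C6 meeting nucleophilic C3 and negative charge gathering on C8 next to the oxygen. The forecaster reasoned that path 1 would pair supposedly electrophilic C5 with nucleophilic C3. The forecaster expected that path 1 would have the lower barrier.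

Here the level is ωB97M-V/def2-TZVP//B3LYP-D3(BJ)/def2-SVP in the gas phase, energies are told in electronic energy and a barrier is measured from the separated molecules, save where something else is named. The blind forecast that path 1 would have the lower barrier does not hold: the barrier in electronic energy above the separated molecules at ωB97M-V/def2-TZVP//B3LYP-D3(BJ)/def2-SVP in the gas phase on path 1, 14.5 kcal/mol, and that on path 2, 13.5 kcal/mol, are about the same.

How far have the new bonds come at each saddle point? The optimised structure on path 1 has lengths of 2.37 Å for C5-C3 and 2.38 Å for C6-C8 at the transition state of path 1. Bond orders are Wiberg bond orders in the IAO basis, at B3LYP-D3(BJ)/def2-SVP. In these terms, C5-C3 stands at 28% of its change in bond order at the transition state of path 1, and C6-C8 stands at 29% of its change in bond order. C6-C8 and C5-C3 are about equally far along at the transition state of path 1.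

Path 2 comes next. Its saddle point has lengths of 2.40 Å for C5-C8 and 2.38 Å for C6-C3 at the transition state of path 2. Here C5-C8 stands at 27% of its change in bond order, and C6-C3 stands at 29% of its change in bond order. At the transition state of path 2, C6-C3 and C5-C8 are about equally far along. Placed along the whole reaction, the transition state is early in both paths.

How wide is the gap between the two barriers? The barrier in electronic energy above the separated molecules at ωB97M-V/def2-TZVP//B3LYP-D3(BJ)/def2-SVP in the gas phase of path 2 and that of path 1 lie 0.9 kcal/mol apart, which counts as about the same. Path 2 and path 1 lie too close to name a winner.

What do the two fused products show? The reaction energy in electronic energy between the separate, relaxed molecules of the two sides at ωB97M-V/def2-TZVP//B3LYP-D3(BJ)/def2-SVP in the gas phase on path 2, -70.8 kcal/mol, is higher than that on path 1, -72.7 kcal/mol.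

How do the two barriers stand at the level of the geometries? The barrier in electronic energy above the separated molecules at B3LYP-D3(BJ)/def2-SVP in the gas phase on path 1, 11.3 kcal/mol, and that on path 2, 10.6 kcal/mol, are about the same.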